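In `c1cncc([C:3]2=[CH:4][CH:7]=[CH:2][C@@H:9]2[SiH3:8])c1>>c1cncc([C:3]2=[CH:9][C@@H:2]([SiH3:8])[CH:7]=[CH:4]2)c1` the bond to be made is Si8-C2 and the bond to be broken is Si8-C9. The carbocycle of the reactant has five members and carries two substituents, a silyl group and a pyridine ring. The silyl group stands on C9, the one saturated ring carbon, which also bears a hydrogen. The pyridine ring stands on C3, the neighbour of C9 on one side. On its other side C9 is bonded to C2, so the silyl group ends on the adjacent ring atom, and in the product C2 is the saturated ring carbon.

The drawn double bonds change places as well. In the reactant they lie between C3 and C4 and between C7 and C2; in the product they lie between C9 and C3 and between C7 and C4. Read from the drawing, C9-C3 rises to a double bond and C7-C4 rises to a double bond, while C2-C7 drops to a single bond and C4-C3 drops to a single bond. The pyridine ring stays on C3, and its own atoms keep their drawn bonds.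

The step drawn here, read from left to right, is a [1,5]-sigmatropic shift of a silyl group around a cyclopentadiene ring.

What the drawing leaves open is the energy profile between the two structures: where the saddle point lies on the path, and how high it stands. For all that comes next, the level here is B3LYP-D3(BJ)/def2-SVP in the gas phase and the kind of energy electronic energy, save where another is named; a barrier is measured from the minimum at the reactant end of the path. By bond order is meant the Wiberg bond order in the IAO basis. The path runs in one stage.

Where along the path does the transition state lie? 45% of the stretch of the path in which the bonds change lies before the transition state. And is it early, central or late by the changing bonds? Early or late is judged here by the bond orders: on average the two forming and breaking bonds have come 52% of their way at the transition state (early under 40%, late over 60%), which makes it central; the place on the way, in per cent of the stretch, is a second measure.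

The atom to look at is Si8, with its bonds Si8-C2 and Si8-C9: 45% of the way along the stretch of the path in which the bonds change the electronic energy at B3LYP-D3(BJ)/def2-SVP in the gas phase lies 14.7 kcal/mol above the minimum at the reactant end of the path; Si8-C2 measures 2.14 Å (bond order 0.44), Si8-C9 measures 2.16 Å (0.42).

How high is the barrier of the step? The calculation gives a 14.7 kcal/mol barrier in electronic energy above the minimum at the reactant end of the path at B3LYP-D3(BJ)/def2-SVP in the gas phase, and beside it stands a 12.5 kcal/mol barrier in electronic energy above the minimum at the reactant end of the path at ωB97M-V/def2-TZVP//B3LYP-D3(BJ)/def2-SVP in the gas phase.

Si8 remains the atom to look at, now with Si8-C9 in view: 99% of the way along the stretch of the path in which the bonds change the electronic energy at B3LYP-D3(BJ)/def2-SVP in the gas phase lies 4.7 kcal/mol above the minimum at the reactant end of the path; Si8-C2 measures 1.94 Å (bond order 0.77), Si8-C9 measures 2.59 Å (0.07).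

The point at 99% of that stretch is not the path's end: its energy stands 3.0 kcal/mol above the minimum at the product end of the path. The step comes out with a 1.7 kcal/mol reaction energy in electronic energy between the minima at the two ends of the path at B3LYP-D3(BJ)/def2-SVP in the gas phase.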